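`c1cc([N+:3]([CH-:2][CH:4]=[CH2:1])=[CH2:6])ccn1`

Three groups sit on N3 in the reactant. One is the pyridine ring, joined through the carbon opposite its ring nitrogen. One is the methylene end C6, drawn with a double bond to N3. The third is C2, joined to N3 by a single bond. N3 bears the formal positive charge, and C2, right next to it, the formal negative charge. C2 in turn carries a vinyl group, made up of C4 and the methylene end C1. Read from one end to the other, the atoms C6, N3, C2, C4 and C1 form an open chain with a methylene end at each terminus.

The step as drawn is `c1cc([N+:3]([CH-:2][CH:4]=[CH2:1])=[CH2:6])ccn1>>c1cc([N:3]2[CH:2]=[CH:4][CH2:1][CH2:6]2)ccn1`. As drawn, from left to right, this step is a 1,5-electrocyclisation of a C-vinyl azomethine ylide.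

The product is drawn with a five-membered ring that carries the pyridine ring on its nitrogen. C6-C1 is the new bond; it closes that ring, whose other members are N3, C2 and C4. In the drawing, N3-C6 drops to a single bond, C4-C1 drops to a single bond, and C2-C4 rises to a double bond. Neither N3 nor C2 bears a formal charge in the product, and the pyridine ring is drawn alike on both sides.

What follows is electronic energy at B3LYP-D3(BJ)/def2-SVP in the gas phase wherever nothing else is named, with each barrier counted from the minimum at the reactant end of the path. By bond order is meant the Wiberg bond order in the IAO basis, by charge the IAO charge. The path runs in one stage.

The bond to watch along that path is C6-C1, between the two methylene ends. 26% into the stretch of the path in which the bonds change, the electronic energy at B3LYP-D3(BJ)/def2-SVP in the gas phase stands at 7.7 kcal/mol above the minimum at the reactant end of the path; C6-C1 is 2.60 Å long (bond order 0.36).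

Where does the transition state lie? The transition state lies at 34% of the stretch of the path in which the bonds change. How high is the transition state? The calculation finds an 8.1 kcal/mol barrier in electronic energy above the minimum at the reactant end of the path at B3LYP-D3(BJ)/def2-SVP in the gas phase. Beside it stands a 7.6 kcal/mol barrier in electronic energy above the minimum at the reactant end of the path at ωB97M-V/def2-TZVP//B3LYP-D3(BJ)/def2-SVP in the gas phase. How far has the bond change come at the transition state? Judged by how far the bond change has come at the transition state, 30% (under 40% early, over 60% late), the transition state is early; the per cent of the stretch says where it lies on the way, which is another measure. Where along the path is C6-C1 half changed? C6-C1 is half changed at 48% of the stretch of the path in which the bonds change.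

Past the transition state, the atoms to look at are again C6 and C1. 75% into the stretch of the path in which the bonds change, the electronic energy at B3LYP-D3(BJ)/def2-SVP in the gas phase stands at 9.6 kcal/mol below the minimum at the reactant end of the path; C6-C1 is 2.05 Å long (bond order 0.85). At 75% of that stretch the path is not yet at its end: the energy there lies 37.1 kcal/mol above the minimum at the product end of the path. The step as a whole comes to a reaction energy of -46.7 kcal/mol in electronic energy between the minima at the two ends of the path at B3LYP-D3(BJ)/def2-SVP in the gas phase.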